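Which bonds change in this step, what does its barrier come to in two kinds of calculation, and what do I allow for on a next step of its class?

Let us start from the drawing, where the groups at the reacting atoms can be read straight off: `FC(F)[C:6]#[N+:9][S-:8].C[C:1](C)=[CH:3]C1CC1>>C[C:1]1(C)[C:6](C(F)F)=[N:9][S:8][C@@H:3]1C1CC1`. As drawn, from left to right, this step is a 1,3-dipolar cycloaddition of a nitrile sulfide to an alkene.

The nitrile sulfide is a chain of three atoms, C6, N9 and S8. C6 is joined to N9 by a triple bond and carries a difluoromethyl group, whose carbon bears two fluorines and one hydrogen. N9 has a formal positive charge. S8, at the end of the chain, has a formal negative charge and carries no other group.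

The alkene has its double bond between C1 and C3. C1 carries two methyl groups and no hydrogen. C3 carries one hydrogen and a cyclopropyl group. That group is a ring of three carbons.

Now pair the ends. The drawing says which meets which: C6 goes to C1, the carbon with the two methyl groups, and S8 goes to C3, the carbon with the cyclopropyl group. Two bonds form, C6-C1 and S8-C3. C6-N9 drops to a double bond, and C1-C3 drops to a single bond. The cyclopropyl and difluoromethyl groups take no part in these changes.

The product holds a new five-membered ring of three carbons, one nitrogen and one sulfur, and it carries no formal charge. C1 now has four carbon neighbours, and C3 is a stereocentre, with its hydrogen, the cyclopropyl group, S8 and C1 around it.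

Both barriers are electronic energies in the gas phase, counted from the complex of the two partners, on geometries from B3LYP-D3(BJ)/def2-SVP. The two molecules first bind to a complex that lies 10.2 kcal/mol below them at B3LYP-D3(BJ)/def2-SVP; from the separated molecules the saddle point stands at 1.7 kcal/mol: the barriers here count from the complex, where the climb starts. The depth of the complex is no sharp number here: in a double-zeta basis close partners borrow each other's basis functions, and that lowers both the complex and the transition state by a few kcal/mol against the separated molecules. This step's barrier reads 11.9 kcal/mol at B3LYP-D3(BJ)/def2-SVP and 16.0 kcal/mol at ωB97M-V/def2-TZVP, a move by +4.1 kcal/mol. In its class, 667 steps computed alike, the same change comes to +2.8 kcal/mol in the median and to between +1.7 kcal/mol and +4.0 kcal/mol in eight of ten: this step lies over the upper end of that span. What to allow for on a next step of this class computed alike: 1.2 kcal/mol around the barrier at B3LYP-D3(BJ)/def2-SVP with the class's median added, as in eight of ten or more of these steps. For this step the sum did not come within the allowance: 14.7 kcal/mol, 1.3 kcal/mol from its barrier at ωB97M-V/def2-TZVP; without the median added the miss is 4.1 kcal/mol; this step is itself among the 667 steps counted.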